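`C/[C:9](=[N:7]/[N:5]=O)[NH:1]N`

Notes to self, four-membered exchange. The ring of reacting atoms at the saddle point has four members: C9, N7, N5 and N1. Read the reactant `C/[C:9](=[N:7]/[N:5]=O)[NH:1]N` to see how they hang together. C9 carries a methyl group, a double bond to N7 and a single bond to N1. N7 holds the nitroso nitrogen N5, and N1 holds an amino group plus its own hydrogen. N1 and N5 both sit three bonds away from each other through C9 and N7, so closing that gap makes the ring.

Bookkeeping for `C/[C:9](=[N:7]/[N:5]=O)[NH:1]N>>C[C:9]#[N:7].N[NH:1][N:5]=O`: N1-N5 forms. C9-N1 breaks. N7-N5 breaks. C9-N7 rises to a triple bond as drawn in the product. Out come the nitrile `CC#N` and the fragment `N[NH:1][N:5]=O`, in which N1 has swapped its carbon partner for the nitroso nitrogen.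

Geometry note: the saddle point and both end minima were optimised at B3LYP-D3(BJ)/def2-SVP, and every other level is a single point on those structures.

Convention for everything below: barriers are counted from the minimum at the reactant end of the path; unless something else is named they are given in electronic energy, in the gas phase, at B3LYP-D3(BJ)/def2-SVP.

Questions to keep open while reading on. How high is the barrier for this swap? How does the number differ at the other levels? Where do the two ends of the path lie relative to each other?

For the height, the computed picture is that with the saddle point and the minima on both sides kept as optimised at B3LYP-D3(BJ)/def2-SVP, the barrier in electronic energy above the minimum at the reactant end of the path in the gas phase comes to 54.6 kcal/mol at B3LYP-D3(BJ)/def2-SVP, 61.0 kcal/mol at M06-2X/def2-TZVP and 59.2 kcal/mol at ωB97M-V/def2-TZVP. Taking the other levels one by one, set against B3LYP-D3(BJ)/def2-SVP, M06-2X/def2-TZVP//B3LYP-D3(BJ)/def2-SVP raises the barrier, counted from the minimum at the reactant end of the path, by 6.4 kcal/mol, both in electronic energy in the gas phase. Next, set against B3LYP-D3(BJ)/def2-SVP, ωB97M-V/def2-TZVP//B3LYP-D3(BJ)/def2-SVP raises the barrier, counted from the minimum at the reactant end of the path, by 4.6 kcal/mol, both in electronic energy in the gas phase.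

Now the balance between the ends. The geometry's own level has a reaction energy in electronic energy between the minima at the two ends of the path at B3LYP-D3(BJ)/def2-SVP in the gas phase that comes to 2.7 kcal/mol. The next level in line yields a reaction energy in electronic energy between the minima at the two ends of the path at M06-2X/def2-TZVP//B3LYP-D3(BJ)/def2-SVP in the gas phase that comes to 0.3 kcal/mol. For the remaining level the calculation finds a reaction energy in electronic energy between the minima at the two ends of the path at ωB97M-V/def2-TZVP//B3LYP-D3(BJ)/def2-SVP in the gas phase that comes to 0.2 kcal/mol.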